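Note to self on this one step: `C[C:7]#[N+:4][CH2-:9].C1CO[CH:5]=[CH:6]C1>>C[C:7]1=[N:4][CH2:9][C@@H:5]2OCCC[C@H:6]12`.

The forecaster's opening thought was that the ring oxygen should push electrons into the C6-C5 double bond. The step drawn here, read from left to right, is a 1,3-dipolar cycloaddition of a nitrile ylide to an alkene. Partner A is `[CH2-:9][N+:4]#[C:7]C`, which bears N4, C7 and C9, and partner B is `[CH:6]1=[CH:5]OCCC1`, which bears C5 and C6. Reading the drawing: partner A carries a methyl group on C7, C7 is triply bonded to N4, N4 bears the formal plus charge, and C9 is a methylene end with the formal minus charge. In partner B the ring oxygen sits on C5, and C6 is joined to a ring methylene. C7-C6 forms, C9-C5 forms, and C6-C5 drops to a single bond. On the right, C7 still has its methyl group and is double bonded to N4.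

Next comes the barrier. The forecaster thought that the nitrile ylide would be a high-lying dipole. It reasoned that a dipole and an alkene both rich in electrons would make a poor frontier-orbital match. It also assumed that bringing two molecules together would add an entropic penalty. The forecaster concluded its figure for the barrier from those two costs.

Then the geometry. The forecaster expected C6 to be the nucleophilic carbon of the alkene and C5 the partly positive one. It reasoned that the carbanion-like C9 would attack C5. The forecaster expected C9-C5 to be the shorter of the two forming bonds at the transition state and C7-C6 the longer. It judged that the difference should stay moderate because the alkene would be only modestly activated. The forecaster argued that two new sigma bonds would make the step exergonic. It pictured both forming bonds as still stretched past single-bond length and the ylide as only partly bent. It concluded that the transition state would be early.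

Now the calculation. For the energies, here the level is B3LYP-D3(BJ)/def2-TZVP//B3LYP-D3(BJ)/def2-SVP in the gas phase, energies are told in free energy (harmonic, 1 atm) and a barrier is measured from the separated molecules, save where something else is named. Between the two ends of the step the calculation gives a reaction energy of -41.9 kcal/mol in free energy (harmonic, 1 atm) between the separate, relaxed molecules of the two sides at B3LYP-D3(BJ)/def2-TZVP//B3LYP-D3(BJ)/def2-SVP in the gas phase.

Then the climb: the barrier in free energy (harmonic, 1 atm) above the separated molecules in the gas phase, always with the saddle point and the minima on both sides as optimised at B3LYP-D3(BJ)/def2-SVP, comes to 22.4 kcal/mol at B3LYP-D3(BJ)/def2-SVP, 21.4 kcal/mol at PBE0-D3(BJ)/def2-SVP, 23.0 kcal/mol at PBE0-D3(BJ)/def2-TZVP, 25.8 kcal/mol at ωB97M-V/def2-TZVP and 24.6 kcal/mol at B3LYP-D3(BJ)/def2-TZVP. The blind forecast of 24.0 kcal/mol for the barrier in free energy (harmonic, 1 atm) above the separated molecules at B3LYP-D3(BJ)/def2-TZVP//B3LYP-D3(BJ)/def2-SVP in the gas phase proved 0.6 kcal/mol too low, which counts as a hit.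

The optimised saddle point has C7-C6 at 2.39 Å at the transition state. The forecast of 2.50 Å for C7-C6 proved 0.11 Å too long, which counts as a hit. The partner distance in that structure is C9-C5 at 2.42 Å. The forecast of 2.20 Å for C9-C5 proved 0.22 Å too short. On the product side the two bonds stand at C7-C6 at 1.53 Å at the product end of the path and C9-C5 at 1.55 Å.

The motion across the saddle point is a single imaginary frequency of 422i cm-1. Within it, of the stretching of the two forming bonds in the imaginary mode, C7-C6 makes up 37%, and of the stretching of the two forming bonds in the imaginary mode, C9-C5 makes up 63%.

How far have the bonds come? Bond orders are Wiberg bond orders in the IAO basis and charges are IAO charges, at B3LYP-D3(BJ)/def2-SVP. The bond order of C7-C6 at the transition state, 0.26, and that of C9-C5, 0.27, are about the same. The two bonds of the old framework stand beside them, with a C6-C5 bond order of 1.56 at the transition state and a C9-N4 bond order of 1.39. Along the path the bonds change in one stage. The saddle point has a synchronicity of 0.98 at the transition state. The two forming bonds have made 27% of their change in bond order on average at the transition state. The blind forecast that the transition state would be early holds: this is an early transition state. For steps of this kind the more reliable ωB97M-V/def2-TZVP puts the reaction energy about 12 kcal/mol lower than B3LYP-D3(BJ)/def2-TZVP does, which would make it about -54 kcal/mol in free energy for this step.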